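I start with what is drawn. One partner is `CC(=O)O`, with labels `C[C:4](O)=[O:5]`. C4 is its carbonyl carbon. It carries a methyl group, a hydroxyl group and the doubly bonded O5. The other partner is `C=C(C)N`, with labels `C[C:2](N)=[CH2:7]`. C2 carries a methyl group and an amino group. C7 is the bare methylene end of the double bond. The product is `CC1(N)COC1(C)O`, a ring of three carbons and one oxygen.

I list the changes. C4-C2 forms. O5-C7 forms. C2-C7 drops to a single bond. C4-O5 drops to a single bond. At the transition state the reacting atoms make a ring of four atoms.

What would one say from the structures alone? The forecaster reasoned that two double bonds closing face to face lack a good orbital route. It reasoned that the amino group pushes electrons toward C7, and that C4 is the poor site of the acid. The forecaster argued that the new bonds pair like with like, so the barrier should be large. On the sequence, the forecaster thought that making O5-C7 first would leave positive charge on C2, where the amino group could carry it. Making C4-C2 first would put that charge on the unsubstituted C7, which the forecaster judged the poorer choice. So it expected the carbon-oxygen bond to run ahead, and it expected a path in two stages around one saddle. The forecaster reasoned that the cost of the ring and of both double bonds would be paid at the saddle, so the transition state should be central.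

Now I walk the path. I fix my conventions. For energies, the level is B3LYP-D3(BJ)/def2-SVP in the gas phase and the energies are given in electronic energy, unless something else is named; a barrier is counted from the complex of the two partners. For the bonding measures, the bond orders are of Wiberg's kind, in the IAO basis and the charges are IAO charges.

I stop on the climb and look at the two gaps across the ring. 25% into the stretch of the path in which the bonds change, the electronic energy at B3LYP-D3(BJ)/def2-SVP in the gas phase stands at 70.0 kcal/mol above the complex of the two partners; C4-C2 is 2.13 Å long (bond order 0.19), O5-C7 is 2.01 Å long (0.17).

Next I want the top. Where is it? The transition state comes at 37% of the stretch of the path in which the bonds change. The climb comes out as a 74.2 kcal/mol barrier in electronic energy above the complex of the two partners at B3LYP-D3(BJ)/def2-SVP in the gas phase. A single point on the same geometry yields a 73.9 kcal/mol barrier in electronic energy above the complex of the two partners at ωB97M-V/def2-TZVP//B3LYP-D3(BJ)/def2-SVP in the gas phase. On the height: the blind forecast of 45.0 kcal/mol for the barrier in electronic energy above the complex of the two partners at B3LYP-D3(BJ)/def2-SVP in the gas phase lies 29.2 kcal/mol under the calculated value. As for the place of the saddle, the blind forecast that the transition state would be central holds: judged by how far the bond changes have come, the transition state is central.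

Now the two new bonds, one at a time. C4-C2 is half changed at 41% of the stretch of the path in which the bonds change. O5-C7 is half changed at 42% of that stretch. The blind forecast that O5-C7 would change before C4-C2 along the path stays open: the calculation does not settle it. Regarding the shape of the path, the forecast that the path would run in two stages does not hold: along the path the bonds change in one stage.

I finish at the product end and look at the same two distances once more. 100% into the stretch of the path in which the bonds change, the electronic energy at B3LYP-D3(BJ)/def2-SVP in the gas phase stands at 30.7 kcal/mol above the complex of the two partners; C4-C2 is 1.69 Å long (bond order 0.86), O5-C7 is 1.55 Å long (0.91).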